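`[CH:4]#[N+:9][CH2-:7].FC(F)[C:2]#[CH:3]`

The bonds to be made, C4-C3 and C7-C2, join the two sides of `[CH:4]#[N+:9][CH2-:7].FC(F)[C:2]#[CH:3]>>FC(F)[C:2]1=[CH:3][CH:4]=[N:9][CH2:7]1`. The step drawn here, read from left to right, is a 1,3-dipolar cycloaddition of a nitrile ylide to an alkyne. On the left stands the nitrile ylide `[CH:4]#[N+:9][CH2-:7]`, an open chain of C4, N9 and C7. C4 carries one hydrogen and a triple bond to N9, which bears a formal positive charge. C7 is a methylene end with a formal negative charge. Its partner is the alkyne `[CH:3]#[C:2]C(F)F`, in which C2 bears the difluoromethyl group and C3 bears one hydrogen. On the right stands `FC(F)[C:2]1=[CH:3][CH:4]=[N:9][CH2:7]1`, a neutral five-membered ring of C2, C3, C4, N9 and C7 with no formal charge on any atom. No connection between two atoms is gone from the product side. C3-C2, triple in the alkyne, is a double bond in the ring, and the carbon-nitrogen triple bond of the ylide is a double bond there too. Both levels are run on one set of geometries, from B3LYP-D3(BJ)/def2-SVP; reaction energies are differences between the separate, relaxed molecules of the two sides; the comparison is of electronic energies in the gas phase. This step's reaction energy is -96.4 kcal/mol at M06-2X/def2-TZVP and -100.4 kcal/mol at ωB97M-V/def2-TZVP, a shift of -4.0 kcal/mol. Within the class, over 296 counted steps, the shift has its median at -4.8 kcal/mol; -5.7 kcal/mol to -4.2 kcal/mol holds eight of ten; among those counted, this step lies over that span. Given a further step of the class, its reaction energy at M06-2X/def2-TZVP less 4.8 kcal/mol stands for the one at ωB97M-V/def2-TZVP, allowing 0.9 kcal/mol (how far the span above reaches from its median); it is the shift's spread that the margin measures: how near either level comes to the true value is another matter. This step by the rule: -96.4 kcal/mol less 4.8 kcal/mol comes to -101.2 kcal/mol; the value computed at ωB97M-V/def2-TZVP is -100.4 kcal/mol; the difference, 0.8 kcal/mol, is inside the margin; since the margin is the span's longer side, a step beyond the end nearer the median can still lie inside it.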